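The bonds that have to be made and broken carry their atom labels in the reaction as drawn: `[CH2:3]=[O+:9][O-:6].CCC[NH:2]C>>CCC[N:2](C)[CH2:3][O:9][OH:6]`. As drawn, from left to right, this step is an addition of an N-H bond across a carbonyl oxide. The carbonyl oxide `[CH2:3]=[O+:9][O-:6]` has a methylene carbon, C3, doubly bonded to O9, which bears a formal positive charge and is joined to O6, which bears a formal negative charge. Its partner `CCC[NH:2]C` is an amine whose N2 carries a methyl group, a propyl chain and H2. On the product side N2-H2 is gone: H2 passes from N2 to O6, and O6-H2 is a new bond. C3-N2 is the other new bond, joining the methylene carbon to the amine nitrogen. C3-O9 drops to a single bond, and the formal charges on O9 and O6 are gone. The sole product, `CCC[N:2](C)[CH2:3][O:9][OH:6]`, is an uncharged tertiary amine: N2 bears the methyl group, the propyl chain and C3, and C3 bears a hydroperoxide group. A reaction energy is the difference between the separate, relaxed molecules of the two sides; the geometries come from B3LYP-D3(BJ)/def2-SVP and stay the same at both levels; all energies are electronic energies in the gas phase. The reaction energy of this step is -56.1 kcal/mol at B3LYP-D3(BJ)/def2-SVP, -50.6 kcal/mol at B3LYP-D3(BJ)/def2-TZVP: a shift of +5.5 kcal/mol. For this class (41 counted steps), the shift has its median at +8.1 kcal/mol; +7.1 kcal/mol to +9.2 kcal/mol holds eight of ten; this step, one of those counted, lies under that span. With a further step of this class in hand, the estimate of the reaction energy at B3LYP-D3(BJ)/def2-TZVP is the value at B3LYP-D3(BJ)/def2-SVP plus 8.1 kcal/mol, with a margin of 1.1 kcal/mol (how far that span reaches from its median); the margin tells how well the one level can stand in for the other in this class, not how accurate either is. Worked on this step, -56.1 kcal/mol plus 8.1 kcal/mol makes -48.0 kcal/mol; at B3LYP-D3(BJ)/def2-TZVP the calculation gives -50.6 kcal/mol, 2.6 kcal/mol away, outside the margin; if the 8.1 kcal/mol is left out, the gap comes to 5.5 kcal/mol. On the same geometries the more reliable ωB97M-V/def2-TZVP gives this step a reaction energy of -57.7 kcal/mol.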